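The bonds to be made and broken stand between labelled atoms in the reaction as drawn: `C[C@@H]1[C@@H](C(F)(F)F)[C@@H:3]2[C:2](=O)[O:4][C@H:9]1[CH:8]=[CH:6]2>>O=[C:2]=[O:4].C[C@@H]1[C@@H](C(F)(F)F)[CH:3]=[CH:6][CH:8]=[CH:9]1`. As drawn, from left to right, this step is a retro-Diels-Alder loss of carbon dioxide from the bicyclic adduct of a 2-pyrone and an alkene. C3-C2 and C9-O4 break, and no new bond forms between atoms that were apart. The reactant is a bicyclic lactone with C3 and C9 as its bridgeheads, joined by three bridges of two atoms each: C2 and O4 of the lactone, the alkene carbons C6 and C8, and a saturated pair of carbons, one bearing the trifluoromethyl group and the other the methyl group. C3 carries a hydrogen and is bonded to the carbon with the trifluoromethyl group. C9 carries a hydrogen and is bonded to the carbon with the methyl group. C2 is the carbonyl carbon. It departs with O4 and its carbonyl oxygen as carbon dioxide, `O=[C:2]=[O:4]`, in which O4-C2 rises to a double bond. In the other product, `C[C@H]1[CH:9]=[CH:8][CH:6]=[CH:3][C@@H]1C(F)(F)F`, C3-C6 and C8-C9 each rise to a double bond and C6-C8 drops to a single bond. This product is a cyclohexadiene, with C3, C6, C8 and C9 as its diene and the two substituted carbons closing the ring of six. The geometries are those optimised in the gas phase, and a solvent model enters by single-point energies on them; as its zero a barrier has the reactant at its lowest located minimum; the level is B3LYP-D3(BJ)/def2-SVP throughout, and the kind of energy is electronic. In the gas phase this step's barrier is 31.6 kcal/mol; in a conductor-like polarizable continuum model of acetonitrile it is 29.7 kcal/mol, and the shift is -1.9 kcal/mol. Across the 400 steps counted in this class, a median shift of -1.8 kcal/mol is found, and a span of -2.4 kcal/mol to -0.8 kcal/mol for eight of ten; this step belongs to those counted and lies within that span. When a further step of the class is taken up, to get the barrier in the conductor-like model of acetonitrile, take 1.8 kcal/mol off the one in the gas phase; the margin that goes with the estimate is 1.0 kcal/mol (so far does the span reach from its median); such a margin leaves the continuum model's own error aside; the margin of this class is larger than half of its median shift (1.0 kcal/mol against 1.8 kcal/mol): in eight of ten counted steps the barrier shifts the same way, by -2.4 kcal/mol at one end and -0.8 kcal/mol at the other. With this step's own numbers the rule reads 31.6 kcal/mol less 1.8 kcal/mol, or 29.8 kcal/mol; computed in the conductor-like model of acetonitrile, the barrier is 29.7 kcal/mol, so that 0.1 kcal/mol lies between the two, inside the margin; the barrier in the gas phase, left as it is, lies 1.9 kcal/mol from the value computed in the conductor-like model of acetonitrile.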